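In `CC[C:8]#[N+:5][CH2-:9]` an ethyl group sits on C8, N5 carries the formal positive charge, and C9 is a methylene end with the formal negative charge. In `C/[CH:2]=[CH:6]\CC#N` the double bond joins C2 and C6: C2 bears a methyl group, C6 bears a cyanomethyl group, and the two groups stand cis as drawn. The cyano group stands one carbon away from C6. Both ends of the unit C8, N5, C9 must bond to the alkene, and two orientations are open. Path 1 is `CC[C:8]#[N+:5][CH2-:9].C/[CH:2]=[CH:6]\CC#N>>CC[C:8]1=[N:5][CH2:9][C@H:6](CC#N)[C@@H:2]1C`: C8-C2 forms and C9-C6 forms. Path 2 is `CC[C:8]#[N+:5][CH2-:9].C/[CH:2]=[CH:6]\CC#N>>CC[C:8]1=[N:5][CH2:9][C@@H:2](C)[C@H:6]1CC#N`: C8-C6 forms and C9-C2 forms. Two bonds form on each path, C2-C6 drops to a single bond, and C8-N5 drops from a triple to a double bond. Path 1 leads to `CC[C:8]1=[N:5][CH2:9][C@H:6](CC#N)[C@@H:2]1C`, with the methyl-bearing C2 next to C8 and the cyanomethyl-bearing C6 next to C9. Path 2 leads to `CC[C:8]1=[N:5][CH2:9][C@@H:2](C)[C@H:6]1CC#N`, with the groups exchanged: the cyanomethyl-bearing C6 lies next to C8, and the methyl-bearing C2 next to C9. Each product as drawn holds a five-membered ring with one nitrogen atom and one carbon-nitrogen double bond.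

From the structures alone the forecaster reasoned that the electron density of the dipole would be concentrated on C9. It thought that C8 would be the less nucleophilic end, which is probably mistaken: in a simple nitrile ylide that end is usually the more nucleophilic one. It reasoned that the inductive pull of the cyano group would make C6 the slightly more electrophilic alkene carbon, which is probably also mistaken: such a pull tends to leave the far carbon, C2, the more electrophilic one. On the forecaster's reading C9 should pair with C6, the pairing of path 1. The forecaster judged that the cyanomethyl group would be the larger alkene substituent and that C8 would be the larger dipole end. Path 1 would then keep the two largest groups across the forming ring from each other. Path 2 would set the ethyl-bearing C8 against the cyanomethyl-bearing C6 and would send C9 to the supposedly less electrophilic C2. Each penalty was expected to be small, but the two should add. The forecaster expected that path 1 would have the lower barrier by a small but clear margin.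

Unless something else is named, an energy here is an electronic energy at ωB97M-V/def2-TZVP on geometries from B3LYP-D3(BJ)/def2-SVP in the gas phase and a barrier is counted from the separated molecules. The blind forecast that path 1 would have the lower barrier does not hold: the barrier in electronic energy above the separated molecules at ωB97M-V/def2-TZVP//B3LYP-D3(BJ)/def2-SVP in the gas phase on path 1, 5.7 kcal/mol, is higher than that on path 2, 4.5 kcal/mol. On the size of the gap, the blind forecast of 1.6 kcal/mol for the gap by which path 1 would lie below the other, both barriers taken in electronic energy above the separated molecules at ωB97M-V/def2-TZVP//B3LYP-D3(BJ)/def2-SVP in the gas phase, came out 2.8 kcal/mol too large. In the calculation, path 2 is favoured over path 1, of the paths computed, and the barrier in electronic energy above the separated molecules at ωB97M-V/def2-TZVP//B3LYP-D3(BJ)/def2-SVP in the gas phase of path 1 lies 1.2 kcal/mol above that of path 2.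

What sets the two transition states apart? Here by bond order is meant the Wiberg bond order in the IAO basis, by charge the IAO charge, at B3LYP-D3(BJ)/def2-SVP. The transition state is early in both paths. C8-C2 and C9-C6 are about equally far along at the transition state of path 1, and at the transition state of path 2, C9-C2 and C8-C6 are about equally far along. The two paths are about the same in the mean share of their change in bond order that the two forming bonds have made, the charge on C8, the charge on C9 and the synchronicity, all at the transition state. The alkene carbons come next: path 1 shows C2 with a charge of -0.13 e at the transition state of path 1 beside C6 with a charge of -0.18 e. Path 2 shows C2 with a charge of -0.15 e at the transition state of path 2 beside C6 with a charge of -0.17 e. The two products can be set side by side as well: the reaction energy in electronic energy between the separate, relaxed molecules of the two sides at ωB97M-V/def2-TZVP//B3LYP-D3(BJ)/def2-SVP in the gas phase on path 2, -78.0 kcal/mol, and that on path 1, -78.5 kcal/mol, are about the same. One last comparison concerns the barriers again: the barrier in electronic energy above the separated molecules at B3LYP-D3(BJ)/def2-SVP in the gas phase on path 1, 2.8 kcal/mol, is higher than that on path 2, 1.2 kcal/mol.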